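`C[C@H](C1CCC1)[c:7]1[n:8][s:1][c:5](=O)[o:9]1>>C[C@H](C1CCC1)[C:7]#[N+:8][S-:1].O=[C:5]=[O:9]`

`COC(OC)[C@H](C)[c:7]1[n:8][s:1][c:5](=O)[o:9]1>>COC(OC)[C@H](C)[C:7]#[N+:8][S-:1].O=[C:5]=[O:9]`

Read from left to right, both reactions drawn here are of one class: each is a loss of carbon dioxide from a 1,3,4-oxathiazol-2-one to a nitrile sulfide.

One group separates the two structures: the cyclobutyl member has a cyclobutyl group where the dimethoxymethyl member has a dimethoxymethyl group, a carbon bearing two methoxy groups and a hydrogen. Each molecule is built on a five-membered ring holding one sulfur, one nitrogen, one oxygen and two carbons. Going round the ring, one meets S1, N8, C7, O9 and C5, and C5 also carries a carbonyl oxygen outside the ring. C7 carries the side chain, whose carbon bears a methyl group, a hydrogen and the changed group. The changed group stands on that carbon next to C7, two bonds from C7, and none of its own atoms is a reacting atom. In both reactions two bonds break, C7-O9 and S1-C5, and the ring opens; no new bond forms between separate atoms. C5-O9 rises to a double bond, and C7-N8 is drawn as a triple bond in the product. C5 departs with O9 and the carbonyl oxygen as carbon dioxide. The other product is the nitrile sulfide, with the side chain still on C7, N8 joined to S1, a formal positive charge on N8 and a formal negative charge on S1.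

The zero of both barriers is the reactant at its lowest located minimum; gaps of 1.0 kcal/mol or less are left uncalled; one set of geometries, from the gas phase, serves both media; the barriers are given in electronic energy, all of them at B3LYP-D3(BJ)/def2-SVP.

In the gas phase one finds a barrier of 32.5 kcal/mol for the cyclobutyl member and of 31.0 kcal/mol for the dimethoxymethyl member: the two lie 1.5 kcal/mol apart, and the dimethoxymethyl member has the lower barrier.

The cyclobutyl member's barrier stands at 30.8 kcal/mol and the dimethoxymethyl member's at 30.2 kcal/mol in a conductor-like polarizable continuum model of acetonitrile; at 0.6 kcal/mol apart the two are too close to call.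

The cyclobutyl member's barrier moves by -1.7 kcal/mol from the gas phase to the conductor-like model of acetonitrile, the dimethoxymethyl member's by -0.8 kcal/mol; the gap, the dimethoxymethyl member's barrier less the cyclobutyl member's, goes from -1.5 kcal/mol to -0.6 kcal/mol: a move of 0.9 kcal/mol.

For the 189 pairs counted in this class, which 157 reactions make up, the median size of a barrier's move is 1.1 kcal/mol, that of a gap's move 0.5 kcal/mol; 1.3 kcal/mol or less is the move of eight gaps in ten; the order that is called in the gas phase, in 73 pairs, stands in the conductor-like model of acetonitrile in 51, is turned round in none and is too close to call in 22; this pair is one of those counted.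

When a further pair of the class is taken up, the gap in the gas phase stands for the gap in the conductor-like model of acetonitrile, give or take 1.3 kcal/mol in eight cases of ten; the barriers themselves move at least twice as far: 1.1 kcal/mol in the median against 0.5 kcal/mol; how true the continuum model is lies outside these numbers.

The gap of this pair moves by 0.9 kcal/mol, which lies within the 1.3 kcal/mol that covers eight cases of ten; the dimethoxymethyl member has the lower barrier in the gas phase; in the conductor-like model of acetonitrile the two are too close to call.

How often such an estimate holds was counted on some computed cases of the class; for further cases it may hold less often.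

With the geometries unchanged, a better level, ωB97M-V/def2-TZVP, gives gas-phase barriers of 39.6 kcal/mol for the cyclobutyl member and 37.4 kcal/mol for the dimethoxymethyl member.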